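On the left of the drawing stand `CC(=O)[C:4]#[N+:5][N-:3]C`, with an acetyl group on C4 and a methyl group on N3, and `Br[C:1]#[CH:2]`, with a bromine atom on C1 and a hydrogen atom on C2; on the right stands `CC(=O)[c:4]1[n:5][n:3](C)[cH:2][c:1]1Br`. The step drawn here, read from left to right, is a 1,3-dipolar cycloaddition of a nitrile imine to an alkyne. The nitrile imine is an open chain: C4 is triply bonded to N5, N5 is singly bonded to N3, and the formal charges are plus on N5 and minus on N3. The alkyne is a two-carbon molecule built on the triple bond C1-C2. The product side is one neutral molecule, a five-membered ring of three carbons and two neighbouring nitrogens. Two bonds are new on that side: C4-C1 joins the acetyl-bearing carbon of the chain to the bromine-bearing carbon of the alkyne, and N3-C2 joins the methyl-bearing nitrogen to the hydrogen-bearing carbon. No bond breaks as drawn. The triple bonds C4-N5 and C1-C2 both stand as ring bonds in the product, and neither formal charge remains. C1 and C4 are now neighbours, so the bromine and the acetyl group sit on adjacent ring carbons. N5 carries no substituent and is bonded to C4 and N3 alone. By reaction energy is meant the difference between the separate, relaxed molecules of the two sides; one set of geometries, optimised at B3LYP-D3(BJ)/def2-SVP, serves both levels; the comparison is of electronic energies in the gas phase. This step's reaction energy is -115.4 kcal/mol at B3LYP-D3(BJ)/def2-SVP and -107.0 kcal/mol at B3LYP-D3(BJ)/def2-TZVP: the reaction energy shifts by +8.4 kcal/mol. In this class, with 384 steps counted, the median shift is +8.7 kcal/mol and eight of ten fall between +7.9 kcal/mol and +10.2 kcal/mol; this step, one of those counted, lies inside that span. For a further step of this class, the reaction energy at B3LYP-D3(BJ)/def2-TZVP is estimated as the one at B3LYP-D3(BJ)/def2-SVP plus 8.7 kcal/mol, give or take 1.5 kcal/mol, as far as that span reaches from the median; the margin is on the shift between the two levels alone, not on how accurate either level is. Worked on this step, -115.4 kcal/mol plus 8.7 kcal/mol makes -106.7 kcal/mol, against -107.0 kcal/mol at B3LYP-D3(BJ)/def2-TZVP; the difference, 0.3 kcal/mol, is inside the margin.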